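`CC1=[CH:1][C@@H:3]2[N:6]=[N:4][C@@:8]1(C)[N:5]=[N:9]2>>Cc1[c:8](C)[n:4][n:6][cH:3][cH:1]1.[N:9]#[N:5]`

`CCOC1=[CH:1][C@@H:3]2[N:6]=[N:4][C@@:8]1(C)[N:5]=[N:9]2>>CCOc1[c:8](C)[n:4][n:6][cH:3][cH:1]1.[N:9]#[N:5]`

Each of the two reactions drawn here, read from left to right, is a retro-Diels-Alder loss of dinitrogen from the bicyclic adduct of an azine and an alkyne.

What stays the same in the methyl member and the ethoxy member is the bicyclic skeleton of eight ring atoms. Its two bridgeheads are C3, which carries a hydrogen, and C8, which carries a methyl group. Three two-atom bridges join them: N6 and N4, linked by a double bond; N5 and N9, also linked by a double bond; and a carbon-carbon double bond between C1, which bears a hydrogen, and an unlabelled ring carbon. In both members C8-N5 and N9-C3 break, and no bond forms between separate atoms. N5-N9 rises to a triple bond, and this unit leaves as dinitrogen. In the six-membered ring that remains, made of C8, N4, N6, C3, C1 and the unlabelled carbon, C8-N4 and C3-N6 gain double-bond character and N6-N4 drops to a single bond. The one group that differs stands on the unlabelled carbon: a methyl group in the methyl member, an ethoxy group bound through its oxygen in the ethoxy member. That carbon is bonded to C1 and C8, which places the group next to C8, an atom that loses a bond. The products are dinitrogen and a pyridazine, which carries the varied group beside the methyl group of C8.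

A barrier means, for both members, the height above the reactant at its lowest located minimum; no lower barrier is named where the two lie within 1.0 kcal/mol; no structure is optimised anew for either level: the geometries are those of B3LYP-D3(BJ)/def2-SVP; all barriers here are electronic energies in the gas phase.

At B3LYP/def2-SVP the calculation gives 1.0 kcal/mol for the methyl member and 2.5 kcal/mol for the ethoxy member: the methyl member has the lower barrier, by 1.5 kcal/mol.

For the methyl member the barrier at B3LYP-D3(BJ)/def2-SVP is 1.0 kcal/mol, for the ethoxy member it is 2.0 kcal/mol: the two lie 1.0 kcal/mol apart, too close to call.

The change from B3LYP/def2-SVP to B3LYP-D3(BJ)/def2-SVP moves the methyl member's barrier by 0.0 kcal/mol and the ethoxy member's by -0.5 kcal/mol: the gap (the ethoxy member's barrier less the methyl member's) goes from +1.5 kcal/mol to +1.0 kcal/mol and so moves by 0.5 kcal/mol.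

Taking the counted pairs of the class together, 53 pairs of 42 reactions, by size, the median move is 0.1 kcal/mol for a barrier and 0.1 kcal/mol for a gap, and eight gaps of ten move by 0.1 kcal/mol or less; of the 13 pairs with a called gap at B3LYP/def2-SVP the order is the same at B3LYP-D3(BJ)/def2-SVP for 8, the other way round for none and too close to call for 5; the class's count takes in this pair too.

Should a further pair of this class come up, the gap at B3LYP-D3(BJ)/def2-SVP is estimated as the gap at B3LYP/def2-SVP, plus or minus 0.1 kcal/mol in eight cases of ten; the barriers themselves move no further in this class: 0.1 kcal/mol in the median against 0.1 kcal/mol; what is counted is what the change of level does to a pair's gap, not the error of either level.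

With 0.5 kcal/mol, the move of this pair's gap lies beyond the allowance of 0.1 kcal/mol; and the order that is called at B3LYP/def2-SVP cannot be called at B3LYP-D3(BJ)/def2-SVP.

How often such an estimate holds was counted on some computed cases of the class; for further cases it may hold less often.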